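The pentafluorophenyl member is drawn as `C[N+:3]([B-:5](F)(F)[CH2:1][C:4](c1c(F)c(F)c(F)c(F)c1F)=[CH2:7])=[CH2:6]>>C[N:3]([B:5](F)F)[CH2:6][CH2:7][C:4](c1c(F)c(F)c(F)c(F)c1F)=[CH2:1]`, and the methyl member as `C[C:4](=[CH2:7])[CH2:1][B-:5](F)(F)[N+:3](C)=[CH2:6]>>C[C:4]([CH2:7][CH2:6][N:3](C)[B:5](F)F)=[CH2:1]`. Taken from left to right as drawn, each of the two reactions is a transfer of the allyl group from boron to the imine carbon within the adduct of an allylborane with an imine, over a ring of six, giving an aminoborane.

The single change between the two structures is the group on C4: a pentafluorophenyl ring in the pentafluorophenyl member, a methyl group in the methyl member. On the left-hand side of each reaction stands one molecule with two formal charges: a positive charge on N3, which is doubly bonded to the methylene carbon C6, and a negative charge on the four-coordinate boron B5, which is bonded to N3 and to the methylene carbon C1. C1 is joined to C4, and C4 is doubly bonded to the terminal carbon C7. On the right-hand side stands one neutral molecule, with a three-coordinate boron B5 on N3, an open chain of N3, C6, C7 and C4, and C1 as a terminal methylene carbon on C4. In both reactions, C7-C6 is the new bond of the right-hand side, and C1-B5 is lost. C7-C4 drops to a single bond, C4-C1 rises to a double bond, and N3-C6 drops to a single bond. On both sides, the changed group stands on C4, an atom whose bonds change. C4 is the neighbour of C7, an end of the new bond, and of C1, an end of the lost one.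

Both reaction energies are defined alike: the difference between the reactant and the product, each at its lowest located minimum, with the left-hand side subtracted; lower means further towards the negative; at 1.0 kcal/mol or less apart, two reaction energies are too close to call; at neither level is a structure relaxed again: reactants and products stand as optimised at B3LYP-D3(BJ)/def2-SVP; the four reaction energies are electronic energies, computed for the gas phase. At B3LYP-D3(BJ)/def2-SVP, -23.8 kcal/mol is computed as the reaction energy of the pentafluorophenyl member, -23.5 kcal/mol as that of the methyl member; neither is named as the lower, since 0.3 kcal/mol is too close to call. For the reaction energy at B3LYP-D3(BJ)/def2-TZVP the calculation returns -22.1 kcal/mol for the pentafluorophenyl member and -23.3 kcal/mol for the methyl member, so that the methyl member lies 1.2 kcal/mol lower. On paper, the methyl member's reaction forwards and the pentafluorophenyl member's backwards add up to an exchange, whose energy is the methyl member's reaction energy less the pentafluorophenyl member's. Putting B3LYP-D3(BJ)/def2-TZVP in place of B3LYP-D3(BJ)/def2-SVP shifts the pentafluorophenyl member's reaction energy by +1.7 kcal/mol and the methyl member's by +0.2 kcal/mol; the difference was +0.3 kcal/mol and becomes -1.2 kcal/mol: a change of 1.5 kcal/mol. The count for this class covers 182 pairs built from 134 reactions: 0.4 kcal/mol is the median size of a difference's change, 0.9 kcal/mol that of a reaction energy's shift; in eight pairs out of ten the change is 0.8 kcal/mol or less; ranking is possible at B3LYP-D3(BJ)/def2-SVP for 102 pairs: at B3LYP-D3(BJ)/def2-TZVP the ranking comes out the same in 90, opposite in none, too close to call in 12; this pair was itself counted for the class. Given a further pair from this class, take the difference at B3LYP-D3(BJ)/def2-TZVP to be its value at B3LYP-D3(BJ)/def2-SVP: within 0.8 kcal/mol of that value eight times out of ten; the lower member stays the lower in 90 of 102 pairs that can be ranked; single reaction energies are shifted at least twice as much, 0.9 kcal/mol against 0.4 kcal/mol in the median; what is measured is the change of level, not the error of either level. Carried over unchanged, this pair's difference would be off by 1.5 kcal/mol, outside the 0.8 kcal/mol allowed; the call is too close at B3LYP-D3(BJ)/def2-SVP; at B3LYP-D3(BJ)/def2-TZVP the lower reaction energy belongs to the methyl member.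

How often such an estimate holds was counted on some computed cases of the class; for further cases it may hold less often.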